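How high is the barrier of this step, when one saddle point can be quoted as several different numbers?

Good question, and the place to begin is the structures as drawn: `COC(=O)[CH:9]=[N+:6]=[N-:2].COC[CH:4]=[S:8]>>COC[C@H:4]1[N:2]=[N:6][C@@H:9](C(=O)OC)[S:8]1`. On the left, C9 carries an ester group and one hydrogen, and it is bonded to N6, the middle nitrogen with the positive formal charge. N2, at the end of that chain, has the negative formal charge. In the partner, C4 carries one hydrogen and a methoxymethyl group, and it is double-bonded to S8. On the right, C4, N2, N6, C9 and S8 make up a ring of five atoms. Two bonds form, C9-S8 and N2-C4. C9-N6 drops to a single bond, and so does S8-C4.

As drawn, from left to right, this step is a 1,3-dipolar cycloaddition of a diazo compound to a thiocarbonyl group.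

So what has to be settled? How high is the saddle point? Which kind of energy is meant? From which zero does the count start? And where does the step lead?

To begin, read every energy as electronic energy at ωB97M-V/def2-TZVP on geometries from B3LYP-D3(BJ)/def2-SVP in the gas phase unless the sentence names something else, and every barrier as measured from the separated molecules. On that footing, the calculation gives an 8.2 kcal/mol barrier above the separated molecules, in electronic energy at ωB97M-V/def2-TZVP//B3LYP-D3(BJ)/def2-SVP in the gas phase.

Now let us walk through the kinds of energy, one at a time. Zero-point energy is the vibrational energy that a molecule keeps even in its lowest vibrational state. With that term included, the step shows a 9.5 kcal/mol barrier above the separated molecules, in electronic energy with zero-point energy at ωB97M-V/def2-TZVP//B3LYP-D3(BJ)/def2-SVP in the gas phase. Enthalpy is the next kind on the way. Here the step shows a 9.1 kcal/mol barrier above the separated molecules, in enthalpy at ωB97M-V/def2-TZVP//B3LYP-D3(BJ)/def2-SVP in the gas phase.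

The harmonic treatment brings a 21.4 kcal/mol barrier above the separated molecules, in free energy (harmonic, 1 atm) at ωB97M-V/def2-TZVP//B3LYP-D3(BJ)/def2-SVP in the gas phase. Then the low modes get their own treatment, and the step carries a 22.8 kcal/mol barrier above the separated molecules, in free energy (low modes after Grimme, 1 atm) at ωB97M-V/def2-TZVP//B3LYP-D3(BJ)/def2-SVP in the gas phase. The last switch is the standard state. The harmonic treatment there brings a 19.5 kcal/mol barrier above the separated molecules, in free energy (harmonic, 1 M) at ωB97M-V/def2-TZVP//B3LYP-D3(BJ)/def2-SVP in the gas phase. The low-mode treatment there brings a 20.9 kcal/mol barrier above the separated molecules, in free energy (low modes after Grimme, 1 M) at ωB97M-V/def2-TZVP//B3LYP-D3(BJ)/def2-SVP in the gas phase.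

Next, let us move the zero. The two partners can sit together as a complex, the minimum at the reactant end of the path, and a count can start from there as well. From that complex, the step has a 14.0 kcal/mol barrier above the complex of the two partners, in electronic energy at ωB97M-V/def2-TZVP//B3LYP-D3(BJ)/def2-SVP in the gas phase. With free energy as the measure, the same starting point gives a 15.5 kcal/mol barrier above the complex of the two partners, in free energy (low modes after Grimme, 1 M) at ωB97M-V/def2-TZVP//B3LYP-D3(BJ)/def2-SVP in the gas phase.

How far apart do the two zeros lie at the geometry level? Counted from the complex of the two partners the barrier in electronic energy at B3LYP-D3(BJ)/def2-SVP in the gas phase is 8.6 kcal/mol higher than counted from the separated molecules. One caution: in a basis of this size each partner borrows the other's basis functions once the two are close, which lowers the complex and the transition state by a few kcal/mol against the separated molecules (basis-set superposition).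

That leaves the end of the path. The step has a reaction energy of -18.9 kcal/mol between the minima at the two ends of the path, in electronic energy at B3LYP-D3(BJ)/def2-SVP in the gas phase. The path shows a reaction energy of -25.3 kcal/mol between the minima at the two ends of the path, in electronic energy at ωB97M-V/def2-TZVP//B3LYP-D3(BJ)/def2-SVP in the gas phase.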